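Let us start with what stands on the board. The reactant is `O=C(O)CC(=O)C(O)O`, with labels `O=[C:1](O)[CH2:6][C:9](C(O)O)=[O:3]`. C1 is the carbon of a carboxylic acid group, carrying one doubly bonded oxygen and one hydroxyl group. It is joined to the methylene carbon C6, and C6 is joined to the ketone carbon C9, whose carbonyl oxygen is O3. On the other side of C9 sits a carbon with two hydroxyl groups. The product is `C=C(OC(=O)O)C(O)O`, in which the carboxyl carbon hangs on oxygen and the methylene group has become the end of a double bond.

Four bonds are touched. C1-O3 forms. C6-C1 breaks. C6-C9 rises to a double bond. C9-O3 drops to a single bond. The atoms C1, C6, C9 and O3 make up a ring of four atoms at the transition state, so the carboxyl carbon travels from one end of a three-atom chain to the other.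

What would one say from the structures alone? The forecaster reasoned that a migration through such a small ring is electronically unfavourable, so that the barrier should be high. It reasoned that the electrophilic carboxyl carbon and a weak bond to the methylene carbon should take something off that height. The forecaster judged that the product should lie above the reactant in energy, so the transition state was expected to be late. The forecaster argued that C6-C1 is the weaker bond and that its cleavage makes O3 nucleophilic, so it expected C6-C1 to change before C1-O3. The forecaster pictured both changes as one motion, and it expected a path in one stage.

Now we walk the path. Two conventions, so that we all speak of the same things: the level is B3LYP-D3(BJ)/def2-SVP in the gas phase and the energies are given in electronic energy, unless something else is named; a barrier is counted from the minimum at the reactant end of the path. And by bond order is meant the Wiberg bond order in the IAO basis.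

We begin near the reactant end and watch the two bonds at C1, the one to carbon and the one to oxygen: at 23% of the stretch of the path in which the bonds change the electronic energy at B3LYP-D3(BJ)/def2-SVP in the gas phase is 43.0 kcal/mol above the minimum at the reactant end of the path, with C1-O3 at 1.95 Å (bond order 0.18), C6-C1 at 1.78 Å (0.80).

Next we want the top. Where does it lie? On the placement of the saddle point, the blind forecast that the transition state would be late does not hold: judged by how far the bond changes have come, the transition state is central. For its height the calculation gives a barrier of 66.9 kcal/mol in electronic energy above the minimum at the reactant end of the path at B3LYP-D3(BJ)/def2-SVP in the gas phase. A single-point energy on the same geometry yields a barrier of 68.1 kcal/mol in electronic energy above the minimum at the reactant end of the path at ωB97M-V/def2-TZVP//B3LYP-D3(BJ)/def2-SVP in the gas phase. Set against that height, the blind forecast of 48.0 kcal/mol for the barrier in electronic energy above the minimum at the reactant end of the path at B3LYP-D3(BJ)/def2-SVP in the gas phase was 18.9 kcal/mol too low.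

Which of the two bonds at C1 moves ahead of the other? As for the sequence, the blind forecast that C6-C1 would change before C1-O3 along the path stays open: the calculation does not settle it.

How many stages does the path have? The forecast that the path would run in one stage holds: along the path the bonds change in one stage.

Finally we go to the product end and look once more at the same two distances around the carboxyl carbon: at 99% of the stretch of the path in which the bonds change the electronic energy at B3LYP-D3(BJ)/def2-SVP in the gas phase is 26.5 kcal/mol above the minimum at the reactant end of the path, with C1-O3 at 1.38 Å (bond order 0.95), C6-C1 at 2.50 Å (0.01).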